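`N[C:5](N)=[C:9]([NH2:2])[C:4]1(N)CC1`

A: Start with the neighbours of the reacting atoms. C5 carries two amino groups and a double bond to C9. C9 carries the amino nitrogen N2 and, as its third neighbour, C4.

B: And C4?

A: C4 belongs to a three-membered ring and bears an amino group of its own. Its four neighbours are two ring carbons, a nitrogen and C9. The molecule has four amino groups in all: two on C5, N2 on C9, one on C4.

B: What is the change as drawn?

A: The step as drawn is `N[C:5](N)=[C:9]([NH2:2])[C:4]1(N)CC1>>N[C:5](N)([C-:9]=[NH2+:2])[C:4]1(N)CC1`.

B: Read it for me, atom by atom.

A: C4 leaves C9 and ends up on C5. C4-C5 forms and C4-C9 breaks. C9-C5 drops to a single bond. C9-N2 rises to a double bond. The three-membered ring stays as drawn, and none of its ring bonds stands among those that change.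

B: What is left on C9?

A: Its neighbours are N2 and C5. C9 is drawn with a negative formal charge and N2 with a positive one. C5 now has four single bonds: two to its amino groups, one to C4, one to C9.

B: Before any number, what would one expect from these structures?

A: The forecaster thought of C9 in that species as a carbene carbon carrying N2. The forecaster reasoned that the reverse shift should be strongly downhill and nearly free of a barrier. So the step in this direction would be strongly uphill. The forecaster judged that the amino groups on C5 should make C5 a poor acceptor for C4. The forecaster also thought that neither the amino group on C9 nor the ring on C4 would offset the loss of the double bond.

B: And the saddle point?

A: The forecaster expected a transition state resembling the carbene, late on the path. It reasoned that C4-C9 should change ahead of C4-C5.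

B: One passage, or a stop on the way?

A: The forecaster pictured one concerted passage over a single saddle with no intermediate.

B: How high?

A: It expected a barrier above the reaction energy and close to it.

B: Then to the calculation. On what terms do we read it?

A: What follows is electronic energy at B3LYP-D3(BJ)/def2-SVP in the gas phase wherever nothing else is named, with each barrier counted from the minimum at the reactant end of the path. The bond orders are of Wiberg's kind, in the IAO basis.

B: Which atoms do we watch?

A: C4 and its two neighbours in the shift, C5 and C9, through the two distances and their bond orders. At 24% of the stretch of the path in which the bonds change the electronic energy at B3LYP-D3(BJ)/def2-SVP in the gas phase is 47.4 kcal/mol above the minimum at the reactant end of the path, with C4-C5 at 2.15 Å (bond order 0.12), C4-C9 at 1.66 Å (0.82).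

B: Where is the top of the path?

A: The transition state lies at 55% of the stretch of the path in which the bonds change. At that saddle point the calculation gives a barrier in electronic energy above the minimum at the reactant end of the path at B3LYP-D3(BJ)/def2-SVP in the gas phase that comes to 63.9 kcal/mol. Beside it stands a barrier in electronic energy above the minimum at the reactant end of the path at ωB97M-V/def2-TZVP//B3LYP-D3(BJ)/def2-SVP in the gas phase that comes to 61.7 kcal/mol.

B: Set that against the forecast, height first.

A: The blind forecast of 42.0 kcal/mol for the barrier in electronic energy above the minimum at the reactant end of the path at B3LYP-D3(BJ)/def2-SVP in the gas phase lies 21.9 kcal/mol under the calculated value.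

B: The place of the saddle?

A: As for its position on the path, the blind forecast that the transition state would be late does not hold: judged by how far the bond changes have come, the transition state is central.

B: Is there a stop between the two ends?

A: The forecast that the path would run in one stage holds: the path runs in one stage.

B: Each of the two bonds has its own midpoint of change. Where do they lie?

A: C4-C9 reaches half of its change at 46% of the stretch of the path in which the bonds change. C4-C5 reaches half of its change at 57% of that stretch.

B: And the sequence of the two?

A: The blind forecast that C4-C9 would change before C4-C5 along the path has the numbers leaning in its favour: they put C4-C9 ahead, though not by enough on every measure for a firm call.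

B: Past the saddle, which distances do we look at now?

A: The same two around C4 again. At 99% of the stretch of the path in which the bonds change the electronic energy at B3LYP-D3(BJ)/def2-SVP in the gas phase is 48.1 kcal/mol above the minimum at the reactant end of the path, with C4-C5 at 1.59 Å (bond order 0.86), C4-C9 at 2.29 Å (0.05). The point at 99% of that stretch is not the path's end: its energy stands 9.1 kcal/mol above the minimum at the product end of the path. The calculation finds a reaction energy in electronic energy between the minima at the two ends of the path at B3LYP-D3(BJ)/def2-SVP in the gas phase that comes to 39.0 kcal/mol. At this level the barrier lies further above the reaction energy than the forecaster expected, so the reverse shift also has a higher barrier than was forecast.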